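`[Au+:7]<-1(<-[C:3](#[C:5]1C)c1c(ccc(c1O)C(O)=O)[NH:1]Cc1c(c(cc(Cl)c1)Cl)[O:2]C)<-[C:6]1N(C(=C(C)N1C)C)C`

Carbon C6 and the alkyne carbons C3 and C5 sit next to the gold atom Au7 in this step: `[Au+:7]<-1(<-[C:3](#[C:5]1C)c1c(ccc(c1O)C(O)=O)[NH:1]Cc1c(c(cc(Cl)c1)Cl)[O:2]C)<-[C:6]1N(C(=C(C)N1C)C)C>>[Au:7](<-[C:6]1N(C(C)=C(C)N1C)C)[C:3]1c2c(ccc(c2O)C(O)=O)[N@H+:1]([C:5]=1C)Cc1c(c(cc(c1)Cl)Cl)[O:2]C`. What happens here is the closure of a five-membered ring by a neighbouring heteroatom on a gold-bound alkyne. In the starting complex Au7 holds a tetramethyl imidazolylidene carbene. C3 carries an aromatic ring with a hydroxyl group, a carboxylic acid group and the nitrogen N1, and C5 carries a methyl group. N1 holds H1 and a benzyl group whose ring bears chlorine atoms and a methoxy group with oxygen O2. This is one step of the cycle, from a complex treated as formed. As drawn, C5-N1 forms while Au7-C5 breaks. The energies and structures rest on a neural network potential named OrbMol v2. The complex holds one positive charge, with no counterion.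

The forecaster saw the structures, the type of step, the method and a remark on the start, but no number. The forecaster took the carbene for a strong electron donor, which left the gold-bound alkyne a weaker electrophile but held the vinyl gold product firmly through the carbon opposite it. It read the alkyne as polarised, with the methyl group on C5 able to support positive charge and the aryl ring on C3 staying with the metal, and it judged the slide of Au7 onto C3 an easy one. N1 seemed a weak nucleophile, an aniline nitrogen tied into a ring bearing an acid group and burdened by a bulky benzyl group. The forecaster judged the closure geometrically tight, for the nitrogen had to reach C5 in the alkyne plane and give up its conjugation with the ring, and it reasoned that this pointed to a moderate barrier and a fairly late saddle point. It also reasoned that the product put the charge on a tetrahedral ammonium nitrogen with nothing around it to stabilise that charge, which offset much of the gain from turning a pi bond into a sigma bond. A hydrogen bond from H1 to O2 promised to recover part of that loss, and the forecaster settled on a modestly exothermic step. At the saddle point it pictured the bond between C5 and N1 as still clearly unfinished and the hold of gold on C5 as stretched, with the metal sliding onto C3.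

OrbMol v2 approximates ωB97M-V/def2-TZVPD, and a small network trained at this level on like steps corrected its electronic energies. Zero-point energy is left out of the electronic energies. Gas-phase electronic energy is meant, counted from the starting form. This step has a barrier that comes to 15.0 kcal/mol. The barrier rests on a single starting conformer. The end lies 8.1 kcal/mol below the start, which leaves a return barrier of 23.1 kcal/mol. For the barrier the guess was 14.0 kcal/mol, 1.0 kcal/mol too low. The guess for end minus start, -6.0 kcal/mol, turned out 2.1 kcal/mol too high.

In the end form, Au7 holds C6 and C3, and C5 carries N1 and the methyl group. The new ring contains N1, C5, C3 and aromatic carbons, and N1 keeps H1 and the benzyl group. C5-N1 is 2.26 Å at the top and 1.51 Å at the finish. Au7-C5 is 2.24 Å at the outset, 2.73 Å at the top and 3.04 Å at the finish. Au7-C3 is 2.24 Å at the outset, 2.09 Å at the top and 2.05 Å at the finish. At the top C3-C5 reads 1.26 Å; it is 1.23 Å at the outset and 1.34 Å at the finish. The angle Au7-C3-C5 reads 106° at the top, against 74° at the outset and 127° at the finish. The angle C6-Au7-C3 runs from 177° at the top to 179° at the finish. At the outset the distance H1···O2 is 2.1 Å, at the top 2.1 Å, at the finish 1.9 Å. On C5-N1 in the transition state the forecaster named 1.97 Å, which is 0.29 Å too short. For Au7-C5 in the transition state the forecast came to 2.62 Å, 0.11 Å too short.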